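`COC(=O)[C:6]1=[C:5](F)[C@@H:10]2[CH:7]=[CH:4][C@H:9]1[CH2:8][CH2:11]2`

C6 bears the ester group and C5 bears the fluorine, and these two ring carbons share a double bond. C6 is joined to the bridgehead carbon C9, and C5 is joined to the bridgehead carbon C10. The bridgeheads are also linked through C4 and C7, which share a double bond, and through the saturated bridge of the two methylene carbons C8 and C11. The step as drawn is `COC(=O)[C:6]1=[C:5](F)[C@@H:10]2[CH:7]=[CH:4][C@H:9]1[CH2:8][CH2:11]2>>COC(=O)[c:6]1[c:5](F)[cH:10][cH:7][cH:4][cH:9]1.[CH2:8]=[CH2:11]`. As drawn, from left to right, this step is a retro-Diels-Alder loss of an alkene from a bicyclooctadiene to an arene. The bonds that break are C9-C8 and C10-C11. This leaves C4, C5, C6, C7, C9 and C10 in one six-membered ring, which carries the ester group on C6 and the fluorine on C5, while C8 and C11 leave as ethylene.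

From these structures the forecaster pictured both breaking bonds stretching in concert. The forecaster argued that the developing ring delocalization should stabilise the saddle point, and that conjugation of the ester group should lower the barrier a little. For the energy of the whole step, the forecaster reasoned that two sigma bonds would be traded for one pi bond and the delocalization of the new ring. It expected that gain to largely compensate the cost and to leave the reaction slightly uphill on the electronic surface.

Unless something else is named, an energy here is an electronic energy at ωB97M-V/def2-TZVP on geometries from B3LYP-D3(BJ)/def2-SVP in the gas phase and a barrier is counted from the reactant at its lowest located minimum. The calculation gives a barrier that comes to 36.2 kcal/mol above the reactant at its lowest located minimum, in electronic energy at ωB97M-V/def2-TZVP//B3LYP-D3(BJ)/def2-SVP in the gas phase. As to the height of the saddle point, the blind forecast of 36.0 kcal/mol for the barrier in electronic energy above the reactant at its lowest located minimum at ωB97M-V/def2-TZVP//B3LYP-D3(BJ)/def2-SVP in the gas phase was 0.2 kcal/mol too low, which counts as a hit.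

This is one number among several for the same saddle point. Zero-point energy is the vibrational energy that a molecule keeps even in its lowest vibrational state. Including that term gives a barrier that comes to 33.3 kcal/mol above the reactant at its lowest located minimum, in electronic energy with zero-point energy at ωB97M-V/def2-TZVP//B3LYP-D3(BJ)/def2-SVP in the gas phase. Enthalpy brings a barrier that comes to 33.7 kcal/mol above the reactant at its lowest located minimum, in enthalpy at ωB97M-V/def2-TZVP//B3LYP-D3(BJ)/def2-SVP in the gas phase. Free energy then brings a barrier that comes to 33.0 kcal/mol above the reactant at its lowest located minimum, in free energy (harmonic, 1 M) at ωB97M-V/def2-TZVP//B3LYP-D3(BJ)/def2-SVP in the gas phase. Treating the low modes after Grimme yields a barrier that comes to 33.1 kcal/mol above the reactant at its lowest located minimum, in free energy (low modes after Grimme, 1 M) at ωB97M-V/def2-TZVP//B3LYP-D3(BJ)/def2-SVP in the gas phase.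

The geometries can stay while the level changes: with the saddle point and the minima on both sides kept as optimised at B3LYP-D3(BJ)/def2-SVP, the barrier in electronic energy above the reactant at its lowest located minimum in the gas phase comes to 30.0 kcal/mol at B3LYP-D3(BJ)/def2-SVP, 31.0 kcal/mol at B3LYP/6-31G(d), 36.9 kcal/mol at ωB97X-D/6-311+G(d,p), 38.9 kcal/mol at ωB97X-D/def2-SVP and 36.2 kcal/mol at ωB97M-V/def2-TZVP. Set against the level of the geometries, in electronic energy in the gas phase, the change from B3LYP-D3(BJ)/def2-SVP to ωB97X-D/6-311+G(d,p)//B3LYP-D3(BJ)/def2-SVP raises the barrier, counted from the reactant at its lowest located minimum, by 6.9 kcal/mol.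

Continuum solvent comes last. For acetonitrile, the barrier, counted from the reactant at its lowest located minimum, moves by 0.3 kcal/mol on the way from the gas phase into the SMD (solvation model based on density) continuum model of acetonitrile, at B3LYP-D3(BJ)/def2-SVP, in electronic energy: the two values count as about the same. For toluene, the barrier, counted from the reactant at its lowest located minimum, moves by 0.6 kcal/mol on the way from the gas phase into the SMD (solvation model based on density) continuum model of toluene, at B3LYP-D3(BJ)/def2-SVP, in electronic energy: the two values count as about the same.

The path ends at the product side. The calculation has a 0.9 kcal/mol reaction energy between the minima at the two ends of the path, in electronic energy at ωB97M-V/def2-TZVP//B3LYP-D3(BJ)/def2-SVP in the gas phase. The separated products show a 4.1 kcal/mol reaction energy between the separate, relaxed molecules of the two sides, in electronic energy at ωB97M-V/def2-TZVP//B3LYP-D3(BJ)/def2-SVP in the gas phase. The blind forecast of 3.0 kcal/mol for the reaction energy in electronic energy between the separate, relaxed molecules of the two sides at ωB97M-V/def2-TZVP//B3LYP-D3(BJ)/def2-SVP in the gas phase was 1.1 kcal/mol too low, which counts as a hit.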